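`O=[N+]([O-])c1cccc(/[C:4]([CH:11]=[CH2:8])=[CH:9]/[CH:10]=[CH:5]\[CH3:7])c1`

Start with the bonds you have to make and break: H7-C8 forms and H7-C7 breaks, as you can read in `O=[N+]([O-])c1cccc(/[C:4]([CH:11]=[CH2:8])=[CH:9]/[CH:10]=[CH:5]\[CH3:7])c1>>O=[N+]([O-])c1cccc([C:4](=[CH:11]/[CH3:8])/[CH:9]=[CH:10]\[CH:5]=[CH2:7])c1`. As drawn, from left to right, this step is a [1,7]-sigmatropic hydrogen shift.

What is the reactant? It is an open chain of seven carbons, in the order C7, C5, C10, C9, C4, C11, C8, and it carries three conjugated double bonds: between C10 and C5, between C4 and C9, and between C11 and C8. At one end stands C7, a methyl carbon, and H7 is one of its three hydrogens. At the other end stands C8, a methylene carbon with two hydrogens.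

What else sits on this chain? You find one substituent, on C4: a benzene ring, and that ring carries a nitro group meta to the point where C4 is attached. C5, C10, C9 and C11 each bear one hydrogen. On the double bond between C4 and C9, you see C10 and C11 drawn on the same side; on the double bond between C10 and C5, C9 and C7 are drawn on the same side.

What happens along the chain? All six of its carbon-carbon bonds change. C7-C5 rises to a double bond, C10-C9 rises to a double bond and C4-C11 rises to a double bond. C5-C10 drops to a single bond, C9-C4 drops to a single bond and C11-C8 drops to a single bond.

And what is new in the product? C8 is now a methyl carbon bearing the former H7, and C7 is a methylene end. On the new double bond between C9 and C10, C4 and C5 are drawn on the same side.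

Geometries from B3LYP-D3(BJ)/def2-SVP; on them electronic energies in the gas phase, barriers from the reactant at its lowest located minimum. This step's barrier reads 26.0 kcal/mol at M06-2X/def2-TZVP and 27.6 kcal/mol at ωB97M-V/def2-TZVP, a move by +1.6 kcal/mol. The 210 steps of its class computed alike show +1.3 kcal/mol in the median for that change, eight of ten between +0.7 kcal/mol and +1.8 kcal/mol: this step lies inside that span. For a next step of this class computed alike: add the class's median to the barrier at M06-2X/def2-TZVP and allow for 0.6 kcal/mol: in eight of ten or more of these steps the sum lay that near the barrier at ωB97M-V/def2-TZVP. On this step itself 26.0 kcal/mol with the median added gives 27.3 kcal/mol, 0.3 kcal/mol from the 27.6 kcal/mol at ωB97M-V/def2-TZVP: within that allowance; without the median added the miss is 1.6 kcal/mol; this step is itself among the 210 steps counted.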